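On seeing `[n+]1(c2ccc(C)cc2c(C([O-])=O)cc1Cl)[O-:5].[CH2:4](C=C)[Br:3]>>[O-]C(c1cc([n+]([O:5][CH2:4]C=C)c2c1cc(cc2)C)Cl)=O.[Br-:3]`, the forecaster pictured one backside attack of O5 on C4 that would expel bromide. In kind, the step is an SN2 attack on an alkyl halide by an anion. The substrate bears O5 on the ring nitrogen and a chlorine on the ring carbon beside it, and a carboxylate stands on the same ring. The allyl bromide bears its bromine on C4. O5-C4 forms and C4-Br3 breaks.

What has to be known about the barrier? The forecaster expected the neighbouring vinyl group to make C4 react more easily than a simple primary bromide. It reasoned that the remote carboxylate would carry the net charge and help the attack by O5. Attraction between the anion and the polar allyl bromide should offset part of the intrinsic barrier. Against this, the forecaster argued that the chlorine would draw electron density away. It thought that charge spread into the ring would leave O5 a weak nucleophile. The forecaster concluded that the barrier would stay positive.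

And what of the transition state? The forecaster judged that the step would probably be uphill, since the product would need charge separation. It inferred a somewhat late transition state with a stretched carbon-bromine bond.

The neural network potential OrbMol v2 provided the geometries and energies. The zero is the separate molecules, with gas-phase electronic energy, unless said otherwise.

How high, then, must the reactants climb? The calculation arrives at a barrier of 9.3 kcal/mol. The blind guess of 9.0 kcal/mol for the barrier lay 0.3 kcal/mol too low. The barrier belongs to one starting conformer.

Next come the two bonds themselves. Charges and Wiberg bond orders are from GFN2-xTB. The optimised structure has a bond order of 0.44 for O5-C4 in the transition structure and a bond order of 0.32 for C4-Br3.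

What length goes with the new bond, O5-C4? The computed geometries have O5-C4 of length 1.47 Å at the end of the path and O5-C4 at 1.88 Å in the transition state. The forecast of 1.92 Å for O5-C4 came out 0.04 Å too long.

And the bond that breaks, C4-Br3? The calculation places C4-Br3 at 1.97 Å at the start of the path and C4-Br3 at 2.66 Å in the transition state. The forecast of 2.45 Å for C4-Br3 came out 0.21 Å too short. The potential was trained to match ωB97M-V/def2-TZVPD.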